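The bonds of this step change in a ring of five atoms, and the labels of the drawn reaction mark each of them: `C=C/[CH:8]=[N+:5](/C)[O-:9].C/[CH:4]=[CH:6]/[N+](=O)[O-]>>C=C[C@@H:8]1[N:5](C)[O:9][C@@H:6]([N+](=O)[O-])[C@@H:4]1C`. C8, N5 and O9 stand in a row in one molecule, with a vinyl group on C8 and a methyl group on N5. C4 and C6 are the two alkene carbons of the other molecule; C4 bears a methyl group and C6 a nitro group.

As drawn, from left to right, this step is a 1,3-dipolar cycloaddition of a nitrone to an alkene.

What has to happen to these five atoms? Two bonds form, C8-C4 and O9-C6, and these close the ring. C8-N5 drops to a single bond, and C4-C6 drops to a single bond. The formal charges on N5 and O9 are gone in the drawn product. The vinyl, methyl and nitro groups stay on the ring as substituents. The saddle point of this step is an endo one, with the nitro group as the reference group.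

One saddle point can carry several numbers for its barrier, all of them correct. How high is this one, and in what kind of energy is its height counted? What follows is electronic energy at ωB97M-V/def2-TZVP on geometries from B3LYP-D3(BJ)/def2-SVP in the gas phase, with each barrier counted from the separated molecules, wherever nothing else is named. For this saddle point the calculation finds a barrier of 14.5 kcal/mol at ωB97M-V/def2-TZVP//B3LYP-D3(BJ)/def2-SVP in the gas phase, in electronic energy, above the separated molecules.

Does that number stay put when the structures stay the same and the level changes? Here are the same structures under five levels: the barrier in electronic energy above the separated molecules in the gas phase, always with the saddle point and the minima on both sides as optimised at B3LYP-D3(BJ)/def2-SVP, comes to 9.4 kcal/mol at B3LYP-D3(BJ)/def2-SVP, 15.5 kcal/mol at M06-2X/def2-TZVP, 7.5 kcal/mol at PBE0-D3(BJ)/def2-SVP, 13.5 kcal/mol at PBE0-D3(BJ)/def2-TZVP and 14.5 kcal/mol at ωB97M-V/def2-TZVP.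

How large is each shift against the level that supplied the geometries? For the first comparison, set against B3LYP-D3(BJ)/def2-SVP, M06-2X/def2-TZVP//B3LYP-D3(BJ)/def2-SVP raises the barrier, counted from the separated molecules, by 6.1 kcal/mol; both barriers are in electronic energy in the gas phase. For the second, set against B3LYP-D3(BJ)/def2-SVP, PBE0-D3(BJ)/def2-SVP//B3LYP-D3(BJ)/def2-SVP lowers the barrier, counted from the separated molecules, by 1.9 kcal/mol; both barriers are in electronic energy in the gas phase. For the third, set against B3LYP-D3(BJ)/def2-SVP, PBE0-D3(BJ)/def2-TZVP//B3LYP-D3(BJ)/def2-SVP raises the barrier, counted from the separated molecules, by 4.1 kcal/mol; both barriers are in electronic energy in the gas phase.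

Where does the step lead, once the ring has closed? The step has a -21.9 kcal/mol reaction energy at ωB97M-V/def2-TZVP//B3LYP-D3(BJ)/def2-SVP in the gas phase, in electronic energy, between the minima at the two ends of the path. The same step has a -12.4 kcal/mol reaction energy at B3LYP-D3(BJ)/def2-SVP in the gas phase, in electronic energy, between the minima at the two ends of the path.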